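`C[CH:4]=[N+:6]=[N-:1].Clc1ccccc1C[C:3]#[CH:7]>>C[C@@H:4]1[N:6]=[N:1][C:3](Cc2ccccc2Cl)=[CH:7]1`

`C[CH:4]=[N+:6]=[N-:1].c1cc(C[C:3]#[CH:7])co1>>C[C@@H:4]1[N:6]=[N:1][C:3](Cc2ccoc2)=[CH:7]1`

The pair shown is made of two reactions of a single class: each time, from left to right as drawn, a 1,3-dipolar cycloaddition of a diazo compound to an alkyne.

One swap separates the two drawings: the 2-chlorophenyl member carries a phenyl ring with chlorine on the ring carbon next to the attachment point, and the 3-furyl member carries a furan ring in that spot. Each left-hand side holds two molecules. The diazo compound has a methyl group and one hydrogen on C4, then C4 double-bonded to N6, with the positive charge on N6 and the negative charge on the terminal N1. The alkyne has a hydrogen on its terminal carbon C7, and C3 carries a methylene group. Each right-hand side is one molecule, with a five-membered ring running C4, N6, N1, C3, C7. New bonds on the right: C4-C7 and N1-C3. C4-N6 drops to a single bond, and C7-C3 drops to a double bond. Neither formal charge remains, and no bond breaks outright. The swapped group sits on none of these atoms, but on a neighbour of one of them. It hangs from the methylene carbon, which stands between it and C3 on both sides of each reaction.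

Gas phase and electronic energy are common to the four reaction energies; a reaction energy is, for both members, the difference between the separate, relaxed molecules of the two sides, left-hand side subtracted from right-hand side; two reaction energies within 1.0 kcal/mol of each other are too close to call; otherwise the more negative one is named as the lower; the four numbers rest on the structures optimised at B3LYP-D3(BJ)/def2-SVP.

At B3LYP/def2-SVP the reaction energy of the 2-chlorophenyl member is -50.9 kcal/mol and that of the 3-furyl member -52.0 kcal/mol: the 3-furyl member is lower in reaction energy by 1.1 kcal/mol.

The 2-chlorophenyl member has a reaction energy of -57.7 kcal/mol at B3LYP-D3(BJ)/def2-SVP, the 3-furyl member one of -58.1 kcal/mol; neither is named as the lower, since 0.4 kcal/mol is too close to call.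

The difference, the 3-furyl member's reaction energy less the 2-chlorophenyl member's, is what a formal exchange would cost or give: the 3-furyl member's reaction forwards together with the 2-chlorophenyl member's backwards.

As the level changes, the 2-chlorophenyl member's reaction energy shifts by -6.8 kcal/mol, the 3-furyl member's by -6.1 kcal/mol; with its sign, the difference is -1.1 kcal/mol before and -0.4 kcal/mol after the change, 0.7 kcal/mol apart.

Within the class (566 counted pairs from 491 reactions), this change of level shifts a reaction energy by 6.8 kcal/mol and the difference within a pair by 0.8 kcal/mol, median sizes; in eight pairs out of ten the difference changes by at most 1.6 kcal/mol; for the 415 pairs that can be ranked at B3LYP/def2-SVP, the ranking at B3LYP-D3(BJ)/def2-SVP is the same in 372, reversed in 7 and too close to call in 36; this pair was itself counted for the class.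

Looking ahead to the next pair of this class, the difference at B3LYP/def2-SVP is kept as the estimate at B3LYP-D3(BJ)/def2-SVP, with 1.6 kcal/mol either way covering eight cases out of ten; in 372 of the 415 ranked pairs the lower member stays the same; single reaction energies are shifted at least twice as much, 6.8 kcal/mol against 0.8 kcal/mol in the median; the accuracy of either level is not what these counts test.

The rule, applied to this pair, misses by 0.7 kcal/mol, within the 1.6 kcal/mol allowed; the 3-furyl member lies lower at B3LYP/def2-SVP, while at B3LYP-D3(BJ)/def2-SVP no lower member can be named.

How often such an estimate holds was counted on some computed cases of the class; for further cases it may hold less often.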